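`CO[C:2]1=[CH:9][C:3](=O)[C@H:5]1C`

One position varies in this series, the group on C2, and five groups are tried there: methoxy, chloro, acetoxymethyl, isopropyl and 2-chlorophenyl. What happens to the ring that carries them, and where does each group stand relative to the bonds that change?

All five reactants are four-membered rings that hold a ketone and one ring double bond. The step opens the ring and gives an open chain ending in a ketene. With labels, the methoxy case runs `CO[C:2]1=[CH:9][C:3](=O)[C@H:5]1C>>CO/[C:2]([CH:9]=[C:3]=O)=[CH:5]\C`. C3-C5 breaks. C3-C9 rises to a double bond, C2-C5 rises to a double bond and C9-C2 drops to a single bond, all in the same step.

Where does the varied group sit? C2 is joined to both C5 and C9, and it lies across the ring from C3. The group is thus attached directly to an atom whose ring bonds change. The bond between C2 and the group stands on both sides of the arrow.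

What do the groups have in common as drawn? They fall into two sets, by the atom that is bound to C2. The methoxy member `CO[C:2]1=[CH:9][C:3](=O)[C@H:5]1C` and the chloro member `C[C@H:5]1[C:3](=O)[CH:9]=[C:2]1Cl` tie C2 to a heteroatom, oxygen in one and chlorine in the other. The other three tie C2 to carbon. In the acetoxymethyl member `CC(=O)OCC1=CC(=O)[C@H]1C` that carbon is a methylene bearing the ester oxygen. In the isopropyl member `CC(C)C1=CC(=O)[C@H]1C` it is a branched carbon bearing two methyl groups. In the 2-chlorophenyl member `C[C@@H]1C(=O)C=C1c1ccccc1Cl` it is a benzene ring carbon, with chlorine on the adjacent ring atom.

How high is the climb to the transition state for these groups? Throughout, barriers are counted from the reactant at its lowest located minimum; unless something else is named they are given in electronic energy, in the gas phase, at ωB97M-V/def2-TZVP//B3LYP-D3(BJ)/def2-SVP. For the two groups bound through a heteroatom, the barrier in electronic energy above the reactant at its lowest located minimum at ωB97M-V/def2-TZVP//B3LYP-D3(BJ)/def2-SVP in the gas phase for the methoxy member, 27.4 kcal/mol, and that for the chloro member, 26.4 kcal/mol, are about the same. Among the groups bound through carbon, the barrier in electronic energy above the reactant at its lowest located minimum at ωB97M-V/def2-TZVP//B3LYP-D3(BJ)/def2-SVP in the gas phase for the acetoxymethyl member, 26.7 kcal/mol, is lower than that for the isopropyl member, 28.6 kcal/mol. The third of them comes in with a barrier of 28.4 kcal/mol in electronic energy above the reactant at its lowest located minimum at ωB97M-V/def2-TZVP//B3LYP-D3(BJ)/def2-SVP in the gas phase for the 2-chlorophenyl member. Over the series as a whole, the calculation finds a range of 2.2 kcal/mol between the lowest and the highest value of the barrier in electronic energy above the reactant at its lowest located minimum at ωB97M-V/def2-TZVP//B3LYP-D3(BJ)/def2-SVP in the gas phase in the series.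

Does the structure at the transition state differ from group to group? Take the one bond that breaks. In rising order of the length of C3-C5 at the transition state: the 2-chlorophenyl member, 2.09 Å, and the acetoxymethyl member, 2.09 Å, and the isopropyl member, 2.09 Å, and the chloro member, 2.10 Å, about the same; the methoxy member, 2.15 Å.

How far has that same bond come in terms of bond order? Here bond orders are Wiberg bond orders in the IAO basis, at B3LYP-D3(BJ)/def2-SVP. For the pair bound through a heteroatom, C3-C5 stands at 58% of its change in bond order at the transition state of the methoxy member, and C3-C5 stands at 56% of its change in bond order at the transition state of the chloro member. For the three bound through carbon, C3-C5 stands at 55% of its change in bond order at the transition state of the acetoxymethyl member, C3-C5 stands at 55% of its change in bond order at the transition state of the isopropyl member and C3-C5 stands at 56% of its change in bond order at the transition state of the 2-chlorophenyl member. As for its place along the path, the transition state is central in all five members.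

One quantity is still open: the energy of the whole change from the ring to the open chain. In rising order of the reaction energy in electronic energy between the separate, relaxed molecules of the two sides at ωB97M-V/def2-TZVP//B3LYP-D3(BJ)/def2-SVP in the gas phase: the chloro member, -1.5 kcal/mol, and the acetoxymethyl member, -0.8 kcal/mol, about the same; the 2-chlorophenyl member, 0.6 kcal/mol; the isopropyl member, 2.5 kcal/mol; the methoxy member, 7.5 kcal/mol.

Does the reaction energy go along with the barrier here?

Among the five members, in four of the five pairs that differ in both, the lower barrier in electronic energy above the reactant at its lowest located minimum at ωB97M-V/def2-TZVP//B3LYP-D3(BJ)/def2-SVP in the gas phase goes with the lower reaction energy between the separate, relaxed molecules of the two sides, in the other one with the higher.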